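Student: How do I work out what this ring opening costs and what its saddle point looks like?

Let us put it as a problem. Take the reaction `[H]/N=[C:4]1\[NH:1][C:6]1(C(C)O)[CH2:2]C>>[H]/N=[C:4]([CH2:2]C)/[C:6](C(C)O)=[N:1]/[H]`. Barriers are counted from the reactant as the data set optimised it on its own; unless something else is named they are given in electronic energy, in the gas phase, at B3LYP-D3/TZVP. The energies are the RGD1 data set's own, at B3LYP-D3/TZVP; the set assigned the saddle point to this reaction with a trained classifier and reports no path followed from it at a DFT level; bond orders and charges are ours, at B3LYP-D3(BJ)/def2-SVP on the data set's geometries. How high is the barrier, and is the transition state early, central or late?

Begin with the drawn structures. In the reactant, N1, C4 and C6 make a ring of three atoms. C4 carries an imine nitrogen outside the ring. C6 carries two carbon groups: the ethyl group, attached through C2, and the hydroxyethyl group. In the product there is no ring. C4 and C6 remain bonded to each other, each is drawn with a double bond to a nitrogen, and the ethyl group sits on C4.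

Comparing the two pictures gives the list of changes. C4-N1 breaks, and that opens the ring. C2-C6 breaks and C2-C4 forms, so the ethyl group changes its carbon neighbour. C6-N1 rises to a double bond. The four reacting atoms C2, C4, N1 and C6 form a ring of four atoms at the transition state.

What do the distances look like at the saddle point? The calculation gives 2.20 Å for C2-C4 and 1.91 Å for C2-C6 and 2.36 Å for C4-N1 at the transition state.

How far has each bond changed there? For the meaning of the terms, the charges are IAO charges and the bond orders are of Wiberg's kind, in the IAO basis, at B3LYP-D3(BJ)/def2-SVP on the data set's geometries. For the ring bond, the calculation gives that C4-N1 has made 84% of its change in bond order at the transition state. For the two bonds of the ethyl carbon, C2-C6 has made 50% of its change in bond order, and C2-C4 has made 29% of its change in bond order. The bond to nitrogen that stays shows a bond order of 1.43 for C6-N1.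

Which of the breaking and forming bonds stands out? C4-N1 is further along than C2-C4 at the transition state, and C4-N1 is further along than C2-C6 at the transition state.

Where does the saddle point stand as a whole? In the calculation on average the three forming and breaking bonds stand at 54% of their change in bond order at the transition state, and this is a central transition state.

Now the energies. How high is the climb? The calculation gives a barrier in electronic energy at B3LYP-D3/TZVP in the gas phase (above the reactant as the data set optimised it on its own) that comes to 61.6 kcal/mol. What is the balance between the two sides? The calculation gives a reaction energy of -28.0 kcal/mol in electronic energy at B3LYP-D3/TZVP in the gas phase (between the molecules of the two sides, each as the data set optimised it on its own). And the way back? For that direction the calculation gives a reverse barrier of 89.6 kcal/mol in electronic energy at B3LYP-D3/TZVP in the gas phase (above the product as the data set optimised it on its own).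

In short: a barrier of 61.6 kcal/mol in electronic energy at B3LYP-D3/TZVP in the gas phase (above the reactant as the data set optimised it on its own); a central transition state.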